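What breaks and what forms when this small ring with two amino groups on one carbon comes apart?

Start with the groups that the drawing puts on the reacting atoms: `N[C:2]1(N)[NH:5][CH2:9][CH2:1]1>>N[C:2](N)=[NH:5].[CH2:9]=[CH2:1]`. What is called its class here: steps of two public data sets, computed anew, whose bonds form, break and change in order between the same elements and in the same pattern as this one's.

The reactant is a saturated ring of four atoms, one nitrogen and three carbons, running C2, N5, C9, C1 and back to C2. C2 is the carbon with the two amino groups. It bears no hydrogen, and its other two bonds run to N5 and C1 within the ring. The two amino nitrogens carry no labels, and their bonds to C2 are absent from the list of bonds that change. N5 is a ring nitrogen bearing one hydrogen, bonded to C2 on one side and to C9 on the other. C9 and C1 are both methylene groups with two hydrogens each, and they are bonded to each other.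

All four ring atoms are reacting atoms, and every bond of the ring changes. Two of those bonds break: C2-C1 and C9-N5, which stand opposite each other in the ring. The other two stay between the same pairs of atoms. No hydrogen changes its atom in this step. At the saddle point, the four reacting atoms form a ring of four atoms.

What is new in the products is a pair of double bonds. C1-C9 rises to a double bond, giving ethene with its two methylene ends, and C2-N5 rises to a double bond, giving guanidine, in which C2 bears both amino groups and N5 bears its one hydrogen.

Both barriers are electronic energies in the gas phase, counted from the minimum at the reactant end of the path, on geometries from B3LYP-D3(BJ)/def2-SVP. This step's barrier reads 49.3 kcal/mol at B3LYP/def2-SVP and 49.4 kcal/mol at B3LYP-D3(BJ)/def2-SVP, a move by +0.1 kcal/mol. In its class, 85 steps computed alike, the same change comes to -0.5 kcal/mol in the median and to between -0.8 kcal/mol and +0.1 kcal/mol in eight of ten: this step lies at the upper edge of that span. Between B3LYP/def2-SVP and B3LYP-D3(BJ)/def2-SVP the class's median move is small, -0.5 kcal/mol: on a next step of this class computed alike it is the allowance that counts: 0.6 kcal/mol around the barrier at B3LYP/def2-SVP with the median added, as in eight of ten or more of these steps. For this step the sum is 48.8 kcal/mol and the barrier at B3LYP-D3(BJ)/def2-SVP 49.4 kcal/mol: 0.6 kcal/mol apart, within the allowance; taken as it is, the barrier at B3LYP/def2-SVP misses that at B3LYP-D3(BJ)/def2-SVP by 0.1 kcal/mol; this step is one of the 85 steps counted.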